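`C[CH2:5][O:3][C:2](=O)CO`

C2-H5, C5-H5 and O3-C2 are the bonds to be made and broken in `C[CH2:5][O:3][C:2](=O)CO>>C[CH:5]=[O:3].O=[CH:2]CO`. The class of this step gathers steps that start from one molecule, drawn from two public data sets and recomputed at one level, in each of which, as here, a carbon-hydrogen bond forms, a carbon-hydrogen bond breaks, a carbon-oxygen bond breaks and a carbon-oxygen single bond becomes a double bond. The class takes in which changing bonds share an atom and leaves out all else in a structure; in size the members go up to 9 non-hydrogen atoms. The reactant is ethyl glycolate, the ethyl ester of glycolic acid, and its ester oxygen O3 is joined to two carbons. C5 is the methylene carbon of the ethyl group; it bears a methyl group and two hydrogens, one of which is H5. C2 is the carbonyl carbon of the ester; it bears a doubly bonded oxygen and a hydroxymethyl group. H5 changes partner in this step: the C5-H5 bond breaks and the C2-H5 bond forms. In the same step O3-C2 breaks, which separates the ethyl part from the glycolate part, and C5-O3 rises to a double bond. At the saddle point the reacting atoms C2, O3, C5 and H5 form a ring of four atoms. Two aldehydes result: acetaldehyde, in which C5 now bears a double bond to O3 and a single hydrogen, and glycolaldehyde, in which C2 now bears the former H5 where O3 stood. Measured from the minimum at the reactant end of the path, the two barriers share one level, B3LYP-D3(BJ)/def2-SVP in the gas phase, which also gave geometries and harmonic frequencies; in this class one molecule passes through the saddle point. Zero-point energy is what a molecule's vibrations keep at absolute zero; a barrier takes in its change from starting point to saddle point. This step's barrier goes from 76.1 kcal/mol in electronic energy to 71.8 kcal/mol with zero-point energy: by -4.3 kcal/mol. 63 steps counted for the class: a median correction of -4.3 kcal/mol, four in five between -5.5 kcal/mol and -3.4 kcal/mol; this step's correction lies inside that range. The rule to carry over: electronic barrier less 4.3 kcal/mol gives the barrier with zero-point energy, within 1.2 kcal/mol for at least four in five counted steps. Applied here the rule yields 71.8 kcal/mol, the calculation 71.8 kcal/mol; that leaves 0.0 kcal/mol, which is inside the margin.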